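The case begins at the reactant end of the path, where every bond stands as drawn on the left of `CC/[CH:9]=[N+:2](/C)[O-:7].C/[CH:6]=[CH:3]/OC(F)(F)F>>CC[C@@H:9]1[N:2](C)[O:7][C@@H:6](C)[C@@H:3]1OC(F)(F)F`. As drawn, from left to right, this step is a 1,3-dipolar cycloaddition of a nitrone to an alkene. In the nitrone, C9 carries an ethyl group, a hydrogen and a double bond to N2. N2 carries a methyl group and O7, with a positive formal charge on N2 and a negative one on O7. In the alkene, C6 carries a methyl group and a hydrogen, C3 carries a hydrogen and the oxygen of the trifluoromethoxy group, and C3-C6 is the double bond.

Two bonds form: C9-C3 and O7-C6. In the product as drawn, a ring of five atoms runs N2, O7, C6, C3, C9, and both formal charges are gone. C9-N2 drops to a single bond, and C3-C6 drops to a single bond. N2-O7 is drawn single on both sides. The drawing also fixes the configuration at C9, C6 and C3 in the product. This discussion follows one path only, through an endo transition state with the methyl group on C6 as the reference group, and claims nothing for any other path.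

Two conventions apply to what comes next. Unless something else is named, barriers are counted from the complex of the two partners and given in electronic energy, in the gas phase, at B3LYP-D3(BJ)/def2-SVP. Bond orders are Wiberg bond orders in the IAO basis and charges are IAO charges.

The atoms to watch along the path are C9 and C3 on one side, O7 and C6 on the other. The point at 24% of the stretch of the path in which the bonds change has an electronic energy at B3LYP-D3(BJ)/def2-SVP in the gas phase of 17.2 kcal/mol above the complex of the two partners, with 2.54 Å for C9-C3 (bond order 0.11), 2.34 Å for O7-C6 (0.13). Where does the transition state lie? The transition state comes at 50% of the stretch of the path in which the bonds change. At that saddle point the calculation finds a barrier that comes to 22.4 kcal/mol in electronic energy above the complex of the two partners at B3LYP-D3(BJ)/def2-SVP in the gas phase. Beside it stands a barrier that comes to 24.9 kcal/mol in electronic energy above the complex of the two partners at ωB97M-V/def2-TZVP//B3LYP-D3(BJ)/def2-SVP in the gas phase.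

How far have the bond changes come there? Judged by how far the bond changes have come at the transition state, 38% on average (under 40% early, over 60% late), the transition state is early; the per cent of the stretch says where it lies on the way, which is another measure. Do C9-C3 and O7-C6 change together, or one after the other? Along the path C9-C3 and O7-C6 change together. Two positions on the stretch belong beside that statement: C9-C3 is half changed at 57% of the stretch of the path in which the bonds change, and O7-C6 is half changed at 59% of that stretch.

The atoms to inspect again are C9 with C3 and O7 with C6. The point at 99% of the stretch of the path in which the bonds change has an electronic energy at B3LYP-D3(BJ)/def2-SVP in the gas phase of 8.3 kcal/mol below the complex of the two partners, with 1.67 Å for C9-C3 (bond order 0.91), 1.55 Å for O7-C6 (0.87). From the point at 99% of that stretch the energy has 10.5 kcal/mol yet to fall to the minimum at the product end of the path. The calculation gives a reaction energy that comes to -18.8 kcal/mol in electronic energy between the minima at the two ends of the path at B3LYP-D3(BJ)/def2-SVP in the gas phase.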